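The tert-butyl member: `CC(C)(C)/[CH:5]=[CH:6]/[CH2:1][N:8]=[N+:7]=[N-:4]>>CC(C)(C)[C@@H:5]([CH:6]=[CH2:1])[N:4]=[N+:7]=[N-:8]`

The 4-pyridyl member: `c1cc(/[CH:5]=[CH:6]/[CH2:1][N:8]=[N+:7]=[N-:4])ccn1>>c1cc([C@@H:5]([N:4]=[N+:7]=[N-:8])[CH:6]=[CH2:1])ccn1`

The two reactions drawn here belong to one class: read from left to right, each is a [3,3]-sigmatropic shift of an allylic azide (Winstein rearrangement).

The single change between the two structures is the group on C5: a tert-butyl group in the tert-butyl member, a 4-pyridyl group in the 4-pyridyl member. Everything else in the two reactants is the same. Each reactant is an allylic azide. The azide chain N8, N7, N4 hangs from the methylene carbon C1 through N8, C1 is joined to C6, and C6 carries a double bond to C5. N7 is the central atom of the azide and N4 its free end. In both members N4-C5 forms and N8-C1 breaks. C1-C6 rises to a double bond and C6-C5 drops to a single bond. The changed group sits directly on C5, an atom that gains a bond to nitrogen. In the tert-butyl member C5 holds a carbon bearing three methyl groups; in the 4-pyridyl member it holds the ring carbon opposite the ring nitrogen. Each product is again an allylic azide, now joined to C5 through N4, with N8 as the free end and a vinyl group made of C6 and C1. In each product C5 is a stereocentre, carrying hydrogen, the azide, the vinyl group and the changed group.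

At 1.0 kcal/mol or less a gap counts as too close to call; a barrier means, for both members, the height above the reactant at its lowest located minimum; the kind of energy and the medium stay the same throughout: electronic energy, in the gas phase; both levels use one set of geometries, optimised at B3LYP-D3(BJ)/def2-SVP.

At M06-2X/def2-TZVP the barrier is 26.9 kcal/mol for the tert-butyl member and 29.4 kcal/mol for the 4-pyridyl member, a gap of 2.5 kcal/mol with the tert-butyl member as the lower.

At ωB97M-V/def2-TZVP, the tert-butyl member has a barrier of 26.3 kcal/mol and the 4-pyridyl member one of 28.4 kcal/mol; the tert-butyl member's is the lower by 2.1 kcal/mol.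

The tert-butyl member's barrier moves by -0.6 kcal/mol from M06-2X/def2-TZVP to ωB97M-V/def2-TZVP, the 4-pyridyl member's by -1.0 kcal/mol; the gap between the two, counted as the 4-pyridyl member's barrier less the tert-butyl member's, changes from +2.5 kcal/mol to +2.1 kcal/mol, by 0.4 kcal/mol.

Across 106 counted pairs of 82 reactions in this class, 0.9 kcal/mol is the median size of a barrier's move and 0.3 kcal/mol that of a gap's; eight of ten gaps move by 0.4 kcal/mol or less; of the 88 pairs whose gap is called at M06-2X/def2-TZVP, the order at ωB97M-V/def2-TZVP is the same in 88, the reverse in none and too close to call in none; this pair is one of those counted.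

Where a further pair of the class comes in, the gap at ωB97M-V/def2-TZVP is usually found within 0.4 kcal/mol of the gap at M06-2X/def2-TZVP; against a gap's 0.3 kcal/mol, a barrier's own median move is 0.9 kcal/mol: twice as much or more; what is counted is what the change of level does to a pair's gap, not the error of either level.

Here the gap moves by 0.4 kcal/mol, which is within the allowance of 0.4 kcal/mol; and the order stands: the lower barrier is the tert-butyl member's at M06-2X/def2-TZVP and at ωB97M-V/def2-TZVP.

How often such an estimate holds was counted on some computed cases of the class; for further cases it may hold less often.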